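The forecaster could see the two structures, the list of bonds that change, the level and the medium. It could see no number from the calculation, so everything it said had to come from the drawings. Partner A is `C[C:2]([NH2:3])([OH:4])[CH2:1]N`, which bears C1, C2, N3, O4 and H4, and partner B is `[CH2:9]=[O:6]`, which bears O6 and C9. In partner A, C2 carries a methyl group, an amino group, the hydroxyl group with O4 and H4, and the methylene carbon C1, which bears an amino group of its own. Partner B is a bare carbonyl, with C9 double-bonded to O6.

The drawings fix the bookkeeping. Two bonds form and two break: C9-C1 and O6-H4 form, while C1-C2 and H4-O4 break. C2-O4 rises to a double bond and C9-O6 drops to a single bond. On the product side, C2 keeps its methyl and amino groups and gains its carbonyl. C1, still with its amino group, ends up tied to C9, and O6 now carries the former H4. So C1 moves from one carbon to another, and H4 moves from one oxygen to the other.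

The forecaster reasoned that C2 would lose C1, that H4 would move over to O6, and that C1 would attach to C9 in one concerted event. It reasoned that the new carbonyl between C2 and O4 would supply the driving force. The forecaster expected the amino group on C2 to ease the loss of C1 by lone-pair donation. It thought the amino group on C1 would do little for the partial carbanion character of the moving carbon. It judged partner B to be only weakly activated. The forecaster reasoned that neutral partners with no catalyst would face a climb above a simple proton transfer and below homolysis. It expected C1-C2 to be stretched considerably at the transition state, since the bond to C9 would have to form at the same time. H4 should be caught in mid-transfer, with H4-O4 clearly lengthened. The forecaster concluded that breaking and forming bonds would be roughly equally advanced, and that the transition state would be central, neither early nor late.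

The structure optimised for the saddle point has a single imaginary frequency of 515i cm-1. The path has a single stage. Energies are given in electronic energy at M06-2X/def2-TZVP//B3LYP-D3(BJ)/def2-SVP in the gas phase, unless something else is named, and a barrier is counted from the complex of the two partners. The step as a whole comes with a reaction energy of -30.1 kcal/mol in electronic energy between the minima at the two ends of the path at M06-2X/def2-TZVP//B3LYP-D3(BJ)/def2-SVP in the gas phase.

How high is the climb? The barrier in electronic energy above the complex of the two partners in the gas phase, always with the saddle point and the minima on both sides as optimised at B3LYP-D3(BJ)/def2-SVP, comes to 50.8 kcal/mol at B3LYP-D3(BJ)/def2-SVP, 59.8 kcal/mol at ωB97M-V/def2-TZVP and 57.4 kcal/mol at M06-2X/def2-TZVP. The blind forecast of 34.0 kcal/mol for the barrier in electronic energy above the complex of the two partners at M06-2X/def2-TZVP//B3LYP-D3(BJ)/def2-SVP in the gas phase lies 23.4 kcal/mol under the calculated value.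

Now the geometry, starting with the carbon framework of partner A. The calculation has C1-C2 at 1.55 Å at the reactant end of the path and C1-C2 at 2.32 Å at the transition state. The forecast of 2.15 Å for C1-C2 is 0.17 Å shorter than the calculated value. The new carbon-carbon bond stands with C9-C1 at 2.28 Å and C9-C1 at 1.53 Å at the product end of the path.

Then the hydrogen. The hydroxyl group of partner A has H4-O4 at 0.97 Å at the reactant end of the path and H4-O4 at 1.02 Å at the transition state. The forecast of 1.15 Å for H4-O4 is 0.13 Å longer than the calculated value. Across on O6, the computed path has O6-H4 at 1.53 Å and O6-H4 at 0.98 Å at the product end of the path.

What remains is how the electrons have moved and how far each bond has come. Bond orders are Wiberg bond orders in the IAO basis and charges are IAO charges, at B3LYP-D3(BJ)/def2-SVP. Between the two partners, the gap from the HOMO of partner B to the LUMO of partner A at B3LYP-D3(BJ)/def2-SVP, 8.4 eV, is larger than the gap from the HOMO of partner A to the LUMO of partner B at B3LYP-D3(BJ)/def2-SVP, 5.0 eV. On charge, partner A has given up 0.25 e of charge at the transition state, and partner B has taken up 0.25 e of charge at the transition state. Around C2 the optimised structure has a C2-O4 bond order of 1.17 at the transition state and a C2-N3 bond order of 1.19. The carbonyl of partner B shows a C9-O6 bond order of 1.55.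

For the carbon framework, C1-C2 has made 62% of its change in bond order, while C9-C1 has made 33% of its change in bond order. In this pair, breaking runs ahead of forming, against the forecast that they would be roughly equally advanced. For the hydrogen, H4-O4 has made 18% of its change in bond order, and O6-H4 has made 15% of its change in bond order. Along the path C1-C2 changes before H4-O4. On average the four forming and breaking bonds stand at 32% of their change in bond order at the transition state. The blind forecast that the transition state would be central does not hold: this is an early transition state.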